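Which molecules stand on each side of this step, and which bonds change between them?

Start with the groups on and next to the reacting atoms, as the drawing has them: `COC(=O)[C:2]1=[C:5](N(C)C(C)=O)[C@@H:4]2O[C@H:6]1[CH:9]=[CH:1]2>>COC(=O)[c:2]1[c:5](N(C)C(C)=O)[cH:4]o[cH:6]1.[CH:1]#[CH:9]`.

As drawn, from left to right, this step is a retro-Diels-Alder loss of an alkyne from a 7-oxanorbornadiene to a furan.

C4 and C6 each carry one hydrogen, and the bridging oxygen links them. Next to C4 stands C5, which bears an amide nitrogen with a methyl group and an acetyl group on it. Next to C6 stands C2, which bears a methyl ester group. C5 and C2 are joined by a double bond. The other bridge links C4 to C6 through C1 and C9, which each carry one hydrogen and are joined by a double bond.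

The left side is this one bicyclic molecule. The right side holds two molecules. One is the furan, a five-membered ring of four carbons and one oxygen. The other is acetylene, built from the two carbons of that second bridge.

Now the bonds. C4-C1 breaks, and C6-C9 breaks. No pair of atoms that stands apart on the left is bonded on the right. In the furan as drawn, C4-C5 rises to a double bond, C2-C6 rises to a double bond, and C5-C2 drops to a single bond. C9-C1 is a double bond on the left and a triple bond in acetylene.

Electronic energies in the gas phase are used throughout; each reaction energy is taken between the separate, relaxed molecules of the two sides; one set of geometries, optimised at B3LYP-D3(BJ)/def2-SVP, serves both levels. The reaction energy of this step is 20.8 kcal/mol at B3LYP-D3(BJ)/def2-SVP, 16.2 kcal/mol at B3LYP-D3(BJ)/def2-TZVP, a shift of -4.6 kcal/mol. For this class (242 counted steps), the shift has a median of -4.5 kcal/mol, eight of ten from -6.1 kcal/mol to -3.8 kcal/mol; this step, one of those counted, lies inside that span. On a further step of the class, the reaction energy at B3LYP-D3(BJ)/def2-TZVP is estimated as the one at B3LYP-D3(BJ)/def2-SVP less 4.5 kcal/mol; the margin is 1.6 kcal/mol, that span's farthest reach from its median; the margin tells how well the one level can stand in for the other in this class, not how accurate either is. Worked on this step, 20.8 kcal/mol less 4.5 kcal/mol makes 16.3 kcal/mol, against 16.2 kcal/mol at B3LYP-D3(BJ)/def2-TZVP, a gap of 0.1 kcal/mol, inside the margin.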